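The first partner, `C/[N+:1]([CH2-:5])=[CH:7]/[C:3](C)=[O:10]`, carries a methyl group on N1 and an acetyl group on C7, and its C5 is a bare methylene end. The second partner, `CO[C:2]#[CH:4]`, is a terminal alkyne with a methoxy group on C2 and a hydrogen on C4. The reaction as drawn is `C/[N+:1]([CH2-:5])=[CH:7]/[C:3](C)=[O:10].CO[C:2]#[CH:4]>>CO[C:2]1=[CH:4][CH2:5][N:1](C)[C@H:7]1[C:3](C)=[O:10]`: two bonds form, C7-C2 and C5-C4, and a ring closes through N1. The second member, with `[CH:4]#[C:2]SC` as its alkyne, has a methylthio group in that place. The one change stands directly on C2, one end of the new bond C7-C2.

What should that change do to the barrier? The forecaster reasoned that the oxygen of the methoxy group would donate strongly into the alkyne and push its empty orbital up. That should make the methoxy alkyne a sluggish partner for the nucleophilic C7. The forecaster expected sulfur to donate less and to accept charge at C2 through its polarizability and its own low-lying empty orbitals. The forecaster concluded that the methylthio barrier would lie below the methoxy barrier by a gap that it estimated.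

The level is ωB97M-V/def2-TZVP//B3LYP-D3(BJ)/def2-SVP in the gas phase, the energies are given in electronic energy and a barrier is counted from the separated molecules, unless something else is named. On the order of the two members, the blind forecast that the methylthio member would have the lower barrier holds: the barrier in electronic energy above the separated molecules at ωB97M-V/def2-TZVP//B3LYP-D3(BJ)/def2-SVP in the gas phase for the methoxy member, 4.9 kcal/mol, is higher than that for the methylthio member, 3.1 kcal/mol. The blind forecast of 2.0 kcal/mol for the gap by which the methylthio member would lie below the other, both barriers taken in electronic energy above the separated molecules at ωB97M-V/def2-TZVP//B3LYP-D3(BJ)/def2-SVP in the gas phase, came out 0.2 kcal/mol too large, which counts as a hit.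

With sulfur on C2, the barrier in electronic energy above the separated molecules at ωB97M-V/def2-TZVP//B3LYP-D3(BJ)/def2-SVP in the gas phase of the methylthio member lies 1.8 kcal/mol below that of the methoxy member. A second pair of barriers belongs here: the barrier in electronic energy above the separated molecules at B3LYP-D3(BJ)/def2-SVP in the gas phase for the methoxy member, 2.0 kcal/mol, is higher than that for the methylthio member, -1.2 kcal/mol.

What do the two transition states look like, bond by bond? Bond orders are Wiberg bond orders in the IAO basis and charges are IAO charges, at B3LYP-D3(BJ)/def2-SVP. The transition state is early in both members. The bond to ask about at once is C7-C2, whose end bears the changed group. The two members are about the same in the share of its change in bond order that C7-C2 has made, the charge on C7 and the charge on C5, all at the transition state.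

The other new bond, C5-C4, reaches the second alkyne carbon. The share of its change in bond order that C5-C4 has made at the transition state of the methoxy member, 22%, is smaller than that at the transition state of the methylthio member, 28%. Looking within a single member's pair of bonds, at the transition state of the methoxy member, C5-C4 and C7-C2 are about equally far along.

Where does the step end? The reaction energy in electronic energy between the separate, relaxed molecules of the two sides at ωB97M-V/def2-TZVP//B3LYP-D3(BJ)/def2-SVP in the gas phase for the methoxy member, -79.6 kcal/mol, is lower than that for the methylthio member, -73.0 kcal/mol.

What remains are the two alkyne carbons, taken one at a time. At C2, the atom that carries the changed group, the charge on C2 at the transition state of the methoxy member, 0.12 e, is more positive than that at the transition state of the methylthio member, -0.23 e. At C4, the other end of the alkyne, the charge on C4 at the transition state of the methoxy member, -0.36 e, is more negative than that at the transition state of the methylthio member, -0.27 e.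

Which of these charges goes with the barrier in this pair?

In this pair the lower barrier in electronic energy above the separated molecules at ωB97M-V/def2-TZVP//B3LYP-D3(BJ)/def2-SVP in the gas phase goes with the less negative charge on C4 at the transition state.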